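`Clc1ccccc1/[CH:7]=[CH:3]\[CH2:1][O:4][CH:2]=[CH2:9]`

Two bonds carry this step. C9-C7 forms, and O4-C1 breaks. The starting material `Clc1ccccc1/[CH:7]=[CH:3]\[CH2:1][O:4][CH:2]=[CH2:9]` is an ether in which O4 joins the methylene carbon C1 to the vinyl carbon C2. On one side of the oxygen the chain runs from C1 through C3 to C7, the carbon that bears the chlorophenyl ring. On the other side it runs from C2 to the terminal carbon C9. The remaining four bonds of the chain shift with them. C2-O4 rises to a double bond and C1-C3 rises to a double bond. C9-C2 drops to a single bond, and C3-C7 drops to a single bond. What comes out is the aldehyde `Clc1ccccc1[C@H:7]([CH2:9][CH:2]=[O:4])[CH:3]=[CH2:1]`, with a new vinyl group on C7, and C7 is now a stereocentre.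

At the saddle point the reacting atoms C1, C3, C7, C9, C2 and O4 make a ring of six atoms, and the optimised structure has it as a boat.

How high is the barrier to this step? That question has several correct answers for one and the same saddle point, and a number is usable only with its conditions attached. From which starting point is it counted? Which method supplied the energy? Does a surrounding solvent model move it?

A convention comes ahead of any number: what follows is electronic energy at ωB97M-V/def2-TZVP on geometries from B3LYP-D3(BJ)/def2-SVP in the gas phase wherever nothing else is named, with each barrier counted from the reactant at its lowest located minimum. On those terms the calculation gives a barrier of 40.8 kcal/mol in electronic energy above the reactant at its lowest located minimum at ωB97M-V/def2-TZVP//B3LYP-D3(BJ)/def2-SVP in the gas phase.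

Now the starting point. The path leading back from the saddle point ends in a minimum of its own on the reactant side, and counting from there yields a barrier of 40.7 kcal/mol in electronic energy above the minimum at the reactant end of the path at ωB97M-V/def2-TZVP//B3LYP-D3(BJ)/def2-SVP in the gas phase.

Next the method, with the geometries left untouched. Set side by side, the barrier in electronic energy above the reactant at its lowest located minimum in the gas phase, always with the saddle point and the minima on both sides as optimised at B3LYP-D3(BJ)/def2-SVP, comes to 33.1 kcal/mol at B3LYP-D3(BJ)/def2-SVP, 36.6 kcal/mol at B3LYP/6-31G(d), 41.0 kcal/mol at M06-2X/6-311+G(d,p), 40.5 kcal/mol at ωB97X-D/def2-TZVP and 40.8 kcal/mol at ωB97M-V/def2-TZVP. Against the method that produced the geometries, going from B3LYP-D3(BJ)/def2-SVP to B3LYP/6-31G(d)//B3LYP-D3(BJ)/def2-SVP, in electronic energy in the gas phase, raises the barrier, counted from the reactant at its lowest located minimum, by 3.5 kcal/mol. Likewise, going from B3LYP-D3(BJ)/def2-SVP to M06-2X/6-311+G(d,p)//B3LYP-D3(BJ)/def2-SVP, in electronic energy in the gas phase, raises the barrier, counted from the reactant at its lowest located minimum, by 8.0 kcal/mol. For the third of these, going from B3LYP-D3(BJ)/def2-SVP to ωB97X-D/def2-TZVP//B3LYP-D3(BJ)/def2-SVP, in electronic energy in the gas phase, raises the barrier, counted from the reactant at its lowest located minimum, by 7.4 kcal/mol.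

The surroundings are the remaining item. For toluene, going from the gas phase to a conductor-like polarizable continuum model of toluene at B3LYP-D3(BJ)/def2-SVP, in electronic energy, moves the barrier, counted from the reactant at its lowest located minimum, by 0.8 kcal/mol, which counts as about the same. In the other treatment of that solvent, going from the gas phase to the SMD (solvation model based on density) continuum model of toluene at B3LYP-D3(BJ)/def2-SVP, in electronic energy, moves the barrier, counted from the reactant at its lowest located minimum, by 0.4 kcal/mol, which counts as about the same. For acetonitrile, going from the gas phase to a conductor-like polarizable continuum model of acetonitrile at B3LYP-D3(BJ)/def2-SVP, in electronic energy, lowers the barrier, counted from the reactant at its lowest located minimum, by 1.5 kcal/mol. In its other treatment, going from the gas phase to the SMD (solvation model based on density) continuum model of acetonitrile at B3LYP-D3(BJ)/def2-SVP, in electronic energy, moves the barrier, counted from the reactant at its lowest located minimum, by 1.0 kcal/mol, which counts as about the same.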